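`C[N:5]=[C:2]=[N:3]c1ccccn1.[O:6]=[CH:8][OH:9]`

Here is the one change: the group on N3. In one reaction it is 2-pyridyl, in the other cyclopentyl, and everything else stays put. You have `CN=C=Nc1ccccn1` in the first case and `CN=C=NC1CCCC1` in the second, and both meet the same partner, `O=CO`. Draw the step for the 2-pyridyl member and keep the labels in view: `C[N:5]=[C:2]=[N:3]c1ccccn1.[O:6]=[CH:8][OH:9]>>C/[N:5]=[C:2](/[NH:3]c1ccccn1)[O:6][CH:8]=[O:9]`.

What do you read off it? Three bonds are on the move. H9 leaves O9, so O9-H9 breaks; H9 lands on N3, so N3-H9 forms; and O6 bonds to C2, so C2-O6 forms. Where, then, does the varied group stand? Directly on N3, an atom that takes on a new bond, and one bond away from C2, the other atom that takes on a new bond.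

That leaves you two open questions. What does swapping the group do to the barrier? And what does it do at each of those three bonds?

Energies come in here. The setting, unless another is named: electronic energy, ωB97M-V/def2-TZVP//B3LYP-D3(BJ)/def2-SVP, the gas phase, with a barrier measured from the complex of the two partners. Now, how high is the barrier for each group? Going from the cyclopentyl member to the 2-pyridyl member raises the barrier in electronic energy above the complex of the two partners at ωB97M-V/def2-TZVP//B3LYP-D3(BJ)/def2-SVP in the gas phase by 2.1 kcal/mol, from 15.8 kcal/mol to 17.9 kcal/mol.

On to the transition states. The bond orders are of Wiberg's kind, in the IAO basis, at B3LYP-D3(BJ)/def2-SVP. Begin at N3, the atom that carries the group, with the hydrogen arriving there. How do the two members compare at N3-H9, and how far has each bond come? The two members are about the same in the N3-H9 distance, the share of its change in bond order that N3-H9 has made, the share of its change in bond order that C2-O6 has made and the share of its change in bond order that O9-H9 has made, all at the transition state.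

What, then, of the bond that H9 is leaving? O9-H9 at the transition state of the 2-pyridyl member, 1.39 Å, is shorter than that bond at the transition state of the cyclopentyl member, 1.43 Å. Step one atom along from N3 to C2, where O6 is coming in. What is the distance there? C2-O6 at the transition state of the 2-pyridyl member, 2.09 Å, is shorter than that bond at the transition state of the cyclopentyl member, 2.14 Å.

Now look inside each member. Which bond has come furthest? Take the 2-pyridyl member: at the transition state of the 2-pyridyl member, N3-H9 is further along than C2-O6, and O9-H9 and N3-H9 are about equally far along at the transition state of the 2-pyridyl member. Next, the cyclopentyl member. N3-H9 is further along than C2-O6 at the transition state of the cyclopentyl member, and at the transition state of the cyclopentyl member, O9-H9 and N3-H9 are about equally far along.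

Where on the path does the saddle point stand? The transition state is central in both members.

And where does the step end? Both products carry the former H9 on N3 and O6 on C2. The reaction energy in electronic energy between the minima at the two ends of the path at ωB97M-V/def2-TZVP//B3LYP-D3(BJ)/def2-SVP in the gas phase for the 2-pyridyl member, -0.2 kcal/mol, is higher than that for the cyclopentyl member, -6.2 kcal/mol.

Finally, here are two barriers to set beside the ones you have seen. The cyclopentyl member has a 14.3 kcal/mol barrier in electronic energy above the complex of the two partners at B3LYP-D3(BJ)/def2-SVP in the gas phase for the cyclopentyl member. The 2-pyridyl member has a 16.2 kcal/mol barrier in electronic energy above the complex of the two partners at B3LYP-D3(BJ)/def2-SVP in the gas phase for the 2-pyridyl member.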